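Here is the step I have to think through: `CS[Si:9]C.C[SiH:1](C)C>>CS[Si@H:9](C)[Si:1](C)(C)C`.

The forecaster reasoned that Si9 would have both a lone pair and an empty orbital. I stop there and read the drawing. Si9 bears a methyl group and a methylthio group. Si1 bears three methyl groups and H1. Two bonds form, Si9-Si1 and Si9-H1. One bond breaks, Si1-H1. The step drawn here, read from left to right, is an insertion of a silylene into the Si-H bond of a hydrosilane. The silylene in this step bears a group bonded through sulfur on its silicon. Partner A is `C[Si:9]SC`, which bears Si9, and partner B is `C[SiH:1](C)C`, which bears Si1 and H1.

I follow the forecast step by step. The forecaster pictured the empty orbital on Si9 taking density from Si1-H1, with H1 bridging toward Si9. It expected the lone pair on Si9 to build Si9-Si1 as H1 moved across. The forecaster reasoned that the sulfur lone pair would donate into the empty orbital. That donation should make Si9 less electrophilic and should keep a barrier in place. The forecaster judged that the three methyl groups on Si1 would make Si1-H1 somewhat hydridic. That should help H1 shift toward Si9. The forecaster thought that the barrier from the complex would mostly be the cost of bending and stretching Si1-H1. The forecaster reasoned from these points to a figure for the barrier.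

Then the geometry. The forecaster assumed a strongly exothermic insertion, so the saddle point should come before much bond reorganization. The forecaster expected Si1-H1 to be only moderately stretched there. It expected Si9-Si1 to be still clearly longer than a formed bond. The forecaster concluded that the transition state would be early.

I leave the forecast there and turn to the calculation. It locates a saddle point with a single imaginary frequency of 285i cm-1. Of the stretching of the three forming and breaking bonds in the imaginary mode, Si1-H1 makes up 79%.

Now the energies. Barriers are counted from the complex of the two partners; unless something else is named they are given in electronic energy, in the gas phase, at B3LYP-D3(BJ)/def2-SVP. How high is the climb? One functional gives a barrier of 10.9 kcal/mol in electronic energy above the complex of the two partners at ωB97X-D/6-311+G(d,p)//B3LYP-D3(BJ)/def2-SVP in the gas phase. A second gives a barrier of 11.6 kcal/mol in electronic energy above the complex of the two partners at M06-2X/6-31G(d)//B3LYP-D3(BJ)/def2-SVP in the gas phase. A third gives a barrier of 14.1 kcal/mol in electronic energy above the complex of the two partners at B3LYP-D3(BJ)/6-31G(d)//B3LYP-D3(BJ)/def2-SVP in the gas phase. The reference reading comes to a barrier of 13.9 kcal/mol in electronic energy above the complex of the two partners at B3LYP-D3(BJ)/def2-SVP in the gas phase. The blind forecast of 11.0 kcal/mol for the barrier in electronic energy above the complex of the two partners at B3LYP-D3(BJ)/def2-SVP in the gas phase was 2.9 kcal/mol too low.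

What lies on the far side of the saddle? Next comes a -29.8 kcal/mol reaction energy in electronic energy between the minima at the two ends of the path at B3LYP-D3(BJ)/def2-SVP in the gas phase.

Where does the cost of the climb sit? I split the saddle point into its two partners. The electronic distortion energy of partner B at B3LYP-D3(BJ)/def2-SVP in the gas phase, 21.9 kcal/mol, is larger than that of partner A, 12.4 kcal/mol. Between the distorted partners stands an electronic interaction energy of -28.9 kcal/mol between the two distorted partners at the transition state at B3LYP-D3(BJ)/def2-SVP in the gas phase. Frontier orbitals next. The gap from the HOMO of partner A to the LUMO of partner B at B3LYP-D3(BJ)/def2-SVP, 7.4 eV, is larger than the gap from the HOMO of partner B to the LUMO of partner A at B3LYP-D3(BJ)/def2-SVP, 6.3 eV.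

Now the bonds, one at a time. I begin with the new bond between the two silicon atoms. The optimised structure has an Si9-Si1 distance of 2.45 Å at the transition state. The forecast of 2.85 Å for Si9-Si1 was 0.40 Å too long. Next comes an Si9-Si1 distance of 2.35 Å at the product end of the path.

I go to the breaking bond. It starts from an Si1-H1 distance of 1.53 Å at the reactant end of the path. The saddle point then has an Si1-H1 distance of 1.76 Å at the transition state. The forecast of 1.62 Å for Si1-H1 was 0.14 Å too short. Si1-H1 at the transition state, 1.76 Å, is longer than Si9-H1, 1.65 Å. For the new bond to hydrogen I then read an Si9-H1 distance of 1.50 Å at the product end of the path.

Lengths alone will not place the saddle point, so I want to know how far each bond has come. The bond orders are of Wiberg's kind, in the IAO basis and the charges are IAO charges. I read Si9-Si1 with a bond order of 0.57 at the transition state, Si9-H1 with a bond order of 0.61 and Si1-H1 with a bond order of 0.33. Si9-Si1 has covered 58% of the way to its product bond order. Si9-H1 has covered 57% of the way to its product bond order. Si1-H1 has covered 55% of the way to its product bond order. Si9-H1 and Si1-H1 are about equally far along at the transition state. The three forming and breaking bonds have made 57% of their change in bond order on average at the transition state. The calculation also reports a synchronicity of 0.98 at the transition state. On where the saddle point sits along the path, the blind forecast that the transition state would be early does not hold: the transition state is central.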